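Bonds to make and break in `CCC[C:6](=O)[N:8](C)/[C:1](C)=[N:7]/CC>>CCC[C:6](=O)[N:7](CC)/[C:1](C)=[N:8]/C`: C6-N7 has to form and C6-N8 has to break. As drawn, from left to right, this step is a 1,3-shift of an acyl group between the two nitrogens of an amidine.

Notes on the left side. The reactant is one neutral open-chain molecule, with no ring anywhere and no formal charge on any atom. The amidine carbon is C1: it bears a methyl group, a single bond to N8 and a double bond to N7. N8 is the acylated nitrogen and has three neighbours: C1, a methyl group and C6. N7 has two neighbours: C1 and an ethyl group. C6 is the carbonyl carbon of a butanoyl group, and it bears a doubly bonded oxygen and a propyl chain beside its bond to N8. The carbonyl oxygen, the propyl chain and the methyl group on C1 stay out of the list of changing bonds, and so do the methyl group on N8 and the ethyl group on N7. All of them are spectators as drawn.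

One molecule goes in and one comes out, with no partner involved, and C6 stays in the same molecule throughout. The amidine unit has to change as well: N8-C1 rises to a double bond and C1-N7 drops to a single bond. The product is an isomer of the reactant, with the new C6-N7 bond: N7 now bears the butanoyl group, its ethyl group and C1, and N8 bears its methyl group and a double bond to C1.

Electronic energies in the gas phase, barriers from the reactant at its lowest located minimum; both levels on geometries from B3LYP-D3(BJ)/def2-SVP. This step's barrier reads 30.3 kcal/mol at B3LYP-D3(BJ)/def2-SVP and 30.5 kcal/mol at B3LYP-D3(BJ)/def2-TZVP, a move by +0.2 kcal/mol. Of its class 30 steps are computed alike: for them that move has a median of +0.2 kcal/mol, and eight of ten lie between -0.4 kcal/mol and +0.9 kcal/mol: this step lies inside that span. Between B3LYP-D3(BJ)/def2-SVP and B3LYP-D3(BJ)/def2-TZVP the class's median move is small, +0.2 kcal/mol: on a next step of this class computed alike it is the allowance that counts: 0.7 kcal/mol around the barrier at B3LYP-D3(BJ)/def2-SVP with the median added, as in eight of ten or more of these steps. For this step the sum is 30.5 kcal/mol and the barrier at B3LYP-D3(BJ)/def2-TZVP 30.5 kcal/mol: 0.0 kcal/mol apart, within the allowance.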